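Let us start with the ring of six atoms in which the bonds change at the transition state. We draw the reactant, `N#[C:8][c:6]1[cH:2][o:9][cH:1][cH:4]1`, and beside it the product, `N#[C:8][CH:2]=[C:6]=[CH:4][CH:1]=[O:9]`. The reactant is a furan, a ring of five atoms as drawn, with a cyano group attached through C8 to C6. C6 has two carbon neighbours in that ring, C2 and C4. C2 is bonded to the oxygen O9, and O9 is bonded to C1, which closes the circle back to C4.

Now we read the product. The cyano carbon C8 no longer sits on C6. It sits on C2. The oxygen has let go of C2 and ends as the oxygen of an aldehyde on C1, and C6 has become the middle carbon of an allene between C2 and C4. So the list is short. C8-C2 forms. C8-C6 breaks. C2-O9 breaks, and with it the furan opens to a chain.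

That leaves us with questions we can put to the calculation. Where do the three bonds stand at the beginning of the stretch in which they change, and what has the molecule already paid in energy there? Does the ring opening at C2-O9 go along with the shift of the cyano group, or does it have its own place on the path? Where on the path does the transition state lie? How high is the barrier?

Two conventions, so that we all read the numbers alike: the charges are IAO charges and the bond orders are of Wiberg's kind, in the IAO basis. And for the energies, energies are given in electronic energy at B3LYP-D3(BJ)/def2-SVP in the gas phase, unless something else is named, and a barrier is counted from the minimum at the reactant end of the path.

We begin at the reactant end and look at C8, which sits between its old partner C6 and its new partner C2, and at the contact of C2 with the oxygen. 1% into the stretch of the path in which the bonds change, the electronic energy at B3LYP-D3(BJ)/def2-SVP in the gas phase stands at 58.2 kcal/mol above the minimum at the reactant end of the path; C8-C2 is 1.93 Å long (bond order 0.18), C8-C6 is 1.45 Å long (1.04), C2-O9 is 1.32 Å long (1.21).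

Next we ask about the sequence. The calculation finds that along the path C2-O9 lags behind C8-C2. As for the form of the path, the path runs in two stages through a single transition state, with no minimum between them.

Where is the top? In the calculation, the transition state comes at 27% of the stretch of the path in which the bonds change.

Then we go to the product end and look at the same three contacts again, with an eye on the gap between C2 and O9. 100% into the stretch of the path in which the bonds change, the electronic energy at B3LYP-D3(BJ)/def2-SVP in the gas phase stands at 60.5 kcal/mol above the minimum at the reactant end of the path; C8-C2 is 1.43 Å long (bond order 1.09), C8-C6 is 2.42 Å long (0.01), C2-O9 is 2.10 Å long (0.18).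

What remains is the height of the climb. The path's own saddle point gives a barrier of 87.1 kcal/mol in electronic energy above the minimum at the reactant end of the path at B3LYP-D3(BJ)/def2-SVP in the gas phase. On the same geometries, the second method yields a barrier of 84.6 kcal/mol in electronic energy above the minimum at the reactant end of the path at ωB97M-V/def2-TZVP//B3LYP-D3(BJ)/def2-SVP in the gas phase.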